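On seeing the two structures, the forecaster thought of a dipole adding across a triple bond. Partner A is `[CH2-:9][N+:7]#[C:6]C`, which bears C6, N7 and C9, and partner B is `[CH:1]#[C:3]C(C)=O`, which bears C1 and C3. As drawn, partner A carries a formal negative charge on its methylene carbon C9 and a formal positive charge on N7, and partner B has an acetyl group on C3 and a hydrogen on C1. The product `CC(=O)[C:3]1=[CH:1][CH2:9][N:7]=[C:6]1C` is a five-membered ring. To make it, C9-C1 forms and C6-C3 forms, in one step as drawn.

The forecaster reasoned that the methylene end of partner A would be the attacking end of the dipole. It reasoned that C1 should be the receiving carbon, since charge pushed onto C3 would sit next to the carbonyl group. From this pairing the forecaster expected an uneven saddle point, with a short C9-C1 contact and a long C6-C3 contact. The forecaster pictured the second bond closing only once the top of the barrier was passed. It also reasoned that the reaction should release a great deal of energy, since two sigma bonds would replace two pi bonds and the charge separation would vanish. The forecaster concluded that the transition state should come early and that both partners would need only slight bending to reach it. A small climb from the complex of the two partners was expected.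

Now to the optimised saddle point, starting with the geometry. The contact at the methylene end comes out as C9-C1 measuring 2.42 Å at the transition state. The forecast of 2.20 Å for C9-C1 is 0.22 Å shorter than the calculated value. At the other end of the dipole the structure has C6-C3 measuring 2.60 Å. On that distance, the forecast of 2.85 Å for C6-C3 is 0.25 Å longer than the calculated value. For scale, the finished ring shows C6-C3 measuring 1.49 Å at the product end of the path and C9-C1 measuring 1.50 Å.

How far has the bonding itself come at that point? A word on the bookkeeping is needed here: the charges are IAO charges and the bond orders are of Wiberg's kind, in the IAO basis, at B3LYP-D3(BJ)/def2-SVP. By that count, C9-C1 has covered 21% of the way to its product bond order at the transition state, and C6-C3 has covered 10% of the way to its product bond order. The triple bond of partner B appears as C3-C1 with a bond order of 2.61, and the dipole shows C9-N7 with a bond order of 1.42. On average the two forming bonds stand at 16% of their change in bond order. As to where the saddle point sits on the path, the blind forecast that the transition state would be early holds: the saddle point is early. The path has a single stage.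

What remains is the energy. The convention comes before any value: energies are given in electronic energy at ωB97M-V/def2-TZVP//B3LYP-D3(BJ)/def2-SVP in the gas phase, unless something else is named, and a barrier is counted from the complex of the two partners. The overall change from one end of the path to the other is a reaction energy in electronic energy between the minima at the two ends of the path at ωB97M-V/def2-TZVP//B3LYP-D3(BJ)/def2-SVP in the gas phase that comes to -96.3 kcal/mol. What it costs to bend each partner is also available: the calculation finds 9.5 kcal/mol of electronic energy to distort partner A into its transition-state shape at B3LYP-D3(BJ)/def2-SVP in the gas phase. For the alkyne it is 4.0 kcal/mol of electronic energy to distort partner B into its transition-state shape at B3LYP-D3(BJ)/def2-SVP in the gas phase. Against these costs stands an electronic interaction energy of -16.5 kcal/mol between the two distorted partners at the transition state at B3LYP-D3(BJ)/def2-SVP in the gas phase. Counted from the free molecules, this leaves a -3.0 kcal/mol barrier in electronic energy above the separated molecules at B3LYP-D3(BJ)/def2-SVP in the gas phase. Counted from the complex, the step has a 5.5 kcal/mol barrier in electronic energy above the complex of the two partners at ωB97M-V/def2-TZVP//B3LYP-D3(BJ)/def2-SVP in the gas phase. Concerning this height, the blind forecast of 7.0 kcal/mol for the barrier in electronic energy above the complex of the two partners at ωB97M-V/def2-TZVP//B3LYP-D3(BJ)/def2-SVP in the gas phase lies 1.5 kcal/mol over the calculated value and counts as a hit.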